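In `Cl[C:1]1=[CH:5]C[CH:4]=[CH:2]1` a five-membered ring holds the four diene carbons C5, C1, C2 and C4, closed by one methylene group that joins C5 to C4. The chlorine atom sits on C1, an inner carbon of the diene, next to the terminus C5. In `[CH2:6]=[CH:7]C(=O)NC` the alkene C6-C7 carries the N-methyl amide group on C7, and C6 is an unsubstituted methylene end. The product `CNC(=O)[C@H:7]1[CH2:6][C@H:5]2C[C@@H:4]1[CH:2]=[C:1]2Cl` shows what must happen: C5-C6 forms and C4-C7 forms, while C1-C5, C2-C4 and C6-C7 drop to single bonds and C1-C2 rises to a double bond that keeps the chlorine on a vinylic carbon. The reacting atoms form a ring of six atoms at the transition state, which is exo with the acrylamide s-cis.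

The forecaster reasoned that the ring already fixes the diene in its reactive shape, so that no cost of reshaping should be paid. It reasoned that chlorine on an inner position should leave the barrier almost unchanged. The amide was thought to activate the alkene, though the forecaster judged it a weaker activator than an ester or an aldehyde because nitrogen donation should weaken the pull of the carbonyl group. For the reaction energy the forecaster argued that two pi bonds would be traded for two sigma bonds at the cost of the bicyclic frame alone.

A convention comes before any energy: barriers are counted from the separated molecules; unless something else is named they are given in electronic energy, in the gas phase, at ωB97M-V/def2-TZVP//B3LYP-D3(BJ)/def2-SVP. For the saddle point the calculation gives a 12.4 kcal/mol barrier in electronic energy above the separated molecules at ωB97M-V/def2-TZVP//B3LYP-D3(BJ)/def2-SVP in the gas phase. On the height of the climb, the blind forecast of 17.5 kcal/mol for the barrier in electronic energy above the separated molecules at ωB97M-V/def2-TZVP//B3LYP-D3(BJ)/def2-SVP in the gas phase lies 5.1 kcal/mol over the calculated value. The blind forecast of -28.0 kcal/mol for the reaction energy in electronic energy between the separate, relaxed molecules of the two sides at ωB97M-V/def2-TZVP//B3LYP-D3(BJ)/def2-SVP in the gas phase lies 4.0 kcal/mol over the calculated value.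

The same saddle point carries other numbers once the kind of energy changes. Zero-point energy is the vibrational energy that a molecule keeps even in its ground vibrational state. Including it yields a 14.5 kcal/mol barrier in electronic energy with zero-point energy above the separated molecules at ωB97M-V/def2-TZVP//B3LYP-D3(BJ)/def2-SVP in the gas phase. The thermal terms then lead to a 13.7 kcal/mol barrier in enthalpy above the separated molecules at ωB97M-V/def2-TZVP//B3LYP-D3(BJ)/def2-SVP in the gas phase. The free-energy step is described by its shift: going from electronic energy to free energy (harmonic, 1 atm) at B3LYP-D3(BJ)/def2-SVP in the gas phase raises the barrier, counted from the separated molecules, by 15.4 kcal/mol. With the low modes treated separately the result is a 28.3 kcal/mol barrier in free energy (low modes after Grimme, 1 atm) above the separated molecules at ωB97M-V/def2-TZVP//B3LYP-D3(BJ)/def2-SVP in the gas phase, and the change of standard state leaves a 26.4 kcal/mol barrier in free energy (low modes after Grimme, 1 M) above the separated molecules at ωB97M-V/def2-TZVP//B3LYP-D3(BJ)/def2-SVP in the gas phase.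

The remaining choice is the starting point of the count. Diene and acrylamide can meet in a complex ahead of the saddle point, and from that zero the climb is an 18.1 kcal/mol barrier in electronic energy above the complex of the two partners at ωB97M-V/def2-TZVP//B3LYP-D3(BJ)/def2-SVP in the gas phase.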